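`[RhH:3]<-1(<-[C-:1]#[O+])(<-[P](C(C)(C)C)(C(C)(C)C)C(C)(C)C)(<-[CH2:4]=[CH:2]1CCc1c(O)nc(nc1O)Nc1ccc2CCCc2c1)<-[C-]#[O+]`

Both sides of the step keep the same long tail on C2: a methylene chain, a pyrimidine ring with its hydroxy groups, then a nitrogen link to a benzene ring fused to a carbocycle. You asked what does change, and the drawing tells it: `[RhH:3]<-1(<-[C-:1]#[O+])(<-[P](C(C)(C)C)(C(C)(C)C)C(C)(C)C)(<-[CH2:4]=[CH:2]1CCc1c(O)nc(nc1O)Nc1ccc2CCCc2c1)<-[C-]#[O+]>>[Rh:3](<-[C-:1]#[O+])(<-[C-]#[O+])([C@H:2]([CH3:4])CCc1c(O)nc(Nc2cc3c(cc2)CCC3)nc1O)<-[P](C(C)(C)C)(C(C)(C)C)C(C)(C)C`. The source of the geometries and energies is a neural network potential named OrbMol v2. At the start Rh3 carries tri-tert-butylphosphine and two carbon monoxide ligands. Besides those ligands, the start has H3 on Rh3 and the alkene C2-C4 held side-on to the metal. In kind, the step is an insertion of an alkene into a rhodium-hydrogen bond that gives the branched alkyl. By the drawing, C4-H3 forms, and Rh3-H3 and Rh3-C4 break. Rh3 keeps C2 through a sigma bond, C2 becomes a stereocentre, and C4 ends as a methyl group.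

The drawing leaves some matters open. Is the alkene ready for H3 at the outset? The alkene starts turned across the bond from Rh3 to H3 and must line up on the way. Which ligand arrangements were explored? One arrangement of the ligands was computed.

Now walk the path, beginning with the atom in transit. Rh3-H3 passes from 1.54 Å before the step to 1.61 Å in the transition state. At the saddle point C4-H3 is 1.55 Å, after the step 1.09 Å. What holds the carbons on the metal meanwhile? At the saddle point Rh3-C4 reads 2.25 Å, and Rh3-C2 is 2.13 Å at the saddle point. What becomes of the alkene bond itself? C2-C4 runs from 1.38 Å through 1.43 Å at the saddle to 1.53 Å. What shape does the transfer take? The angle C2-Rh3-H3 measures 74° at the saddle, and the angle Rh3-H3-C4 is 91° in the transition structure. The carbonyl ligand on C1 takes part as well. Rh3-C1 runs from 1.92 Å through 1.95 Å in the transition structure to 1.86 Å.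

Then come the energies. OrbMol v2 was fitted to ωB97M-V/def2-TZVPD, and a small network trained at this level on similar steps corrected the electronic energies. Zero-point energy is missing from the electronic energies, and a hydrogen moves in this step. Counting starts at the starting minimum, in gas-phase electronic energy. The path crosses a saddle point 16.4 kcal/mol above the start. One initial conformer stands behind the barrier. The end lies at -0.4 kcal/mol against the start, which counts as level. The other steps of the cycle were left out.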